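`c1ccc(/[CH:4]=[CH:9]/[O:3][CH2:5][C:2]#[CH:6])cc1>>c1ccc([C@H:4]([CH:6]=[C:2]=[CH2:5])[CH:9]=[O:3])cc1`

`c1ccc(O/[CH:4]=[CH:9]/[O:3][CH2:5][C:2]#[CH:6])cc1>>c1ccc(O[C@@H:4]([CH:6]=[C:2]=[CH2:5])[CH:9]=[O:3])cc1`

The pair shown is made of two reactions of a single class: from left to right as drawn, a propargyl Claisen-type [3,3]-sigmatropic rearrangement to an allene each time.

One group separates the two reactions: C4 carries a phenyl group in the phenyl member and a phenoxy group in the phenoxy member. That group sits on C4 on both sides of each reaction, directly on an atom whose bonds change. In the phenyl member C4 is joined to a ring carbon; in the phenoxy member it is joined to the oxygen of the phenoxy group, and the ring stands beyond that oxygen. On the left-hand side each member is an open chain: C4 is double-bonded to C9, C9 is bonded to O3, O3 to the methylene carbon C5, and C5 to C2, which is triple-bonded to the terminal carbon C6. On the right-hand side C4 bears an aldehyde group, made of C9 and O3, and an allene, made of C6, C2 and C5 and attached through C6. In both members C4-C6 forms and O3-C5 breaks. C9-O3 rises to a double bond, C5-C2 rises to a double bond, C4-C9 drops to a single bond, and C2-C6 drops to a double bond.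

For both members the reaction energy is taken between the reactant and the product, each at its lowest located minimum, right-hand side less left-hand side; the four reaction energies are computed at B3LYP-D3(BJ)/def2-SVP for the gas phase; lower means further towards the negative; at 1.0 kcal/mol or less apart, two reaction energies are too close to call; the structures of reactants and products were optimised once, at B3LYP-D3(BJ)/def2-SVP, and their harmonic frequencies come from that level too; each free energy is that of ideal gases at 1 atm and 298.15 K.

The reaction energies in electronic energy are -20.4 kcal/mol (the phenyl member) and -25.3 kcal/mol (the phenoxy member); the phenoxy member's reaction energy is the lower of the two, by 4.9 kcal/mol.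

The phenyl member's reaction energy in free energy amounts to -21.5 kcal/mol, the phenoxy member's to -26.4 kcal/mol; the two differ by 4.9 kcal/mol, with the phenoxy member the lower.

The phenoxy member's reaction energy less the phenyl member's equals the energy of an exchange on paper, in which the phenoxy member's reaction runs forwards and the phenyl member's backwards.

From electronic energy to free energy, -1.1 kcal/mol is the shift of the phenyl member's reaction energy and -1.1 kcal/mol that of the phenoxy member's; the difference is -4.9 kcal/mol both times: unchanged to the tenth.

For this class the count runs over 79 pairs, which draw on 54 reactions: by size, reaction energies shift by 1.2 kcal/mol in the median and differences change by 0.9 kcal/mol; eight in ten differences change by no more than 1.5 kcal/mol; a lower member is named in electronic energy in 69 pairs; in free energy that member stays lower in 67, gives way in none, and the call is too close in 2; this pair is part of that count.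

In the case of one more pair from this class, take the difference in free energy to be its value in electronic energy: within 1.5 kcal/mol of that value eight times out of ten; in 67 of the 69 ranked pairs the lower member stays the same; one reaction energy alone shifts by 1.2 kcal/mol in the median, more than the 0.9 kcal/mol of a difference but short of double; agreement between the two settings is counted; the accuracy of the harmonic treatment is a separate matter.

In this pair the difference is the same to the tenth at both settings, within the rule's 1.5 kcal/mol; the ranking is the same both times: the phenoxy member lies lower in electronic energy and in free energy.

How often such an estimate holds was counted on some computed cases of the class; for further cases it may hold less often.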